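Let's start with the bonds that have to be made and broken in `C[S@@:2](=[O:7])[S:4][CH:3](c1cccnc1)c1cccnc1>>C[S:2][OH:7].c1cncc([C:3](c2cccnc2)=[S:4])c1`: H3-O7 has to form, while H3-C3 and S4-S2 have to break. As drawn, from left to right, this step is a syn elimination of a thiosulfinate over five centres, giving a thiocarbonyl compound and a sulfenic acid.

What are you looking at on the left? It is a single molecule with two sulfur atoms bonded to each other. S2 carries a methyl group and O7, drawn with a double bond, and the drawing marks S2 as a stereocentre. Its remaining neighbour is S4, and S4 is joined in turn to C3. What sits on C3? You find H3 there, along with two pyridine rings, each attached through the ring carbon meta to its nitrogen.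

Where does H3 go? It passes from C3 to O7. At the saddle point, the reacting atoms C3, S4, S2, O7 and H3 form a ring of five atoms.

Now read the right-hand side. How many molecules do you count? There are two. One is the sulfenic acid `C[S:2][OH:7]`. In that molecule S2 is bonded to the methyl group and to O7, which now holds the former H3, and S2-O7 drops to a single bond. The drawing of this product carries no stereo mark at S2. The other is the thiocarbonyl compound `[S:4]=[C:3](c1cccnc1)c1cccnc1`. There C3-S4 rises to a double bond, and C3 has three neighbours: S4 and one carbon of each pyridine ring.

The zero of every barrier is the reactant at its lowest located minimum; the barriers told here are electronic energies, all at B3LYP-D3(BJ)/def2-SVP; the structures are the gas-phase ones throughout, and a solvent model is laid on them in single-point calculations. From the gas phase to a conductor-like polarizable continuum model of acetonitrile this step's barrier goes from 12.6 kcal/mol to 13.5 kcal/mol; the shift with the change of medium is +0.9 kcal/mol. In the class as counted, 96 steps, the median shift of the barrier is +0.9 kcal/mol; eight of ten lie between +0.1 kcal/mol and +1.5 kcal/mol; this step does not belong to those counted and lies within that span. With a further step of the class in view, the barrier in the gas phase plus 0.9 kcal/mol serves as the estimate of the one in the conductor-like model of acetonitrile; the margin on that is 0.8 kcal/mol, the farthest that the span runs from its median; such a margin leaves the continuum model's own error aside; with 0.8 kcal/mol of margin on 0.9 kcal/mol, eight cases of ten share the sign of the shift, while its size runs from +0.1 kcal/mol to +1.5 kcal/mol: which way is settled, how far is not. Put to this step, the rule gives 12.6 kcal/mol plus 0.9 kcal/mol, or 13.5 kcal/mol: to the tenth the barrier computed in the conductor-like model of acetonitrile; had nothing been added, 0.9 kcal/mol would lie between the two. The def2-SVP basis is too small for the bonds of oxidised sulfur. On the same geometries the more reliable ωB97M-V/def2-TZVP gives this step a gas-phase barrier of 23.8 kcal/mol.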